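Let us begin with names, and then go straight to the orbitals: partner A is `CC(=O)[CH:9]=[N+:4]=[N-:2]`, which bears N2, N4 and C9, and partner B is `[CH:7]#[C:3]C(F)(F)F`, which bears C3 and C7. Where do the frontier levels of the two molecules lie? The orbital calculation places the HOMO of partner A at -6.8 eV at B3LYP-D3(BJ)/def2-SVP and the LUMO of partner B at -0.3 eV at B3LYP-D3(BJ)/def2-SVP. For the opposite pairing you have the HOMO of partner B at -8.9 eV at B3LYP-D3(BJ)/def2-SVP and the LUMO of partner A at -2.0 eV at B3LYP-D3(BJ)/def2-SVP. Which pairing lies closer in energy? Put side by side, the gap from the HOMO of partner A to the LUMO of partner B at B3LYP-D3(BJ)/def2-SVP, 6.5 eV, is smaller than the gap from the HOMO of partner B to the LUMO of partner A at B3LYP-D3(BJ)/def2-SVP, 6.9 eV.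

Now look at the drawn structures. In partner A the carbon C9 carries the acetyl group and a hydrogen, and it is joined to N4, which is joined to the terminal N2. In partner B the carbon C3 carries the trifluoromethyl group, and C7 carries only a hydrogen. C9-C3 forms and N2-C7 forms, so a ring closes. The triple bond C3-C7 drops to a double bond, and the double bond C9-N4 drops to a single bond.

How close have the ends come at the saddle point? There the reacting atoms form a ring of five atoms, and the optimised structure has 2.23 Å for C9-C3 and 2.22 Å for N2-C7 at the transition state. What do these distances mean in terms of bonding? One convention before you read on: the charges are IAO charges and the bond orders are of Wiberg's kind, in the IAO basis, at B3LYP-D3(BJ)/def2-SVP. With that settled, the bond order of C9-C3 at the transition state, 0.31, and that of N2-C7, 0.30, are about the same. How much of the whole change is that? You find that on average the two forming bonds stand at 29% of their change in bond order at the transition state. Does the path pause anywhere? Here along the path the bonds change in one stage. Which way has charge moved by this point? In the computed structure, partner A has given up 0.13 e of charge at the transition state.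

Where between the two ends does this geometry lie? By this reckoning, the saddle point is early.

Only now do you need energies, and their convention comes with them: the level is ωB97M-V/def2-TZVP//B3LYP-D3(BJ)/def2-SVP in the gas phase and the energies are given in electronic energy, unless something else is named; a barrier is counted from the complex of the two partners. How high is the climb? It comes out as a barrier of 20.1 kcal/mol in electronic energy above the complex of the two partners at ωB97M-V/def2-TZVP//B3LYP-D3(BJ)/def2-SVP in the gas phase. And where does the step end? The ring closure finishes with a reaction energy in electronic energy between the minima at the two ends of the path at ωB97M-V/def2-TZVP//B3LYP-D3(BJ)/def2-SVP in the gas phase that comes to -45.9 kcal/mol.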